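`C1=[N:3][CH2:9][CH2:4]O1`

Three bonds are at stake as drawn: C4-H9 forms, C9-H9 breaks, and C4-C9 breaks. The starting material `C1=[N:3][CH2:9][CH2:4]O1` is a five-membered ring in which C9 is bonded to N3 and to the methylene carbon C4, which in turn is bonded to the ring oxygen. In the product `C(O[CH3:4])=[N+:3]=[CH-:9]` the ring is gone. C4 has taken up H9 and is now the carbon of a methoxy group, while C9 is left as a terminal carbon with a formal negative charge, joined to a formally positive N3. The whole change reads `C1=[N:3][CH2:9][CH2:4]O1>>C(O[CH3:4])=[N+:3]=[CH-:9]`. H9 therefore passes between two neighbouring carbons, and the bond between those same two carbons is the one that is cut.

At the saddle point, three of the four named atoms form a ring, and one of the changing bonds lies outside that ring. The saddle point and the minima on both sides of it were optimised at B3LYP-D3(BJ)/def2-SVP in the gas phase; each further level enters only as a single-point energy on those structures.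

Two questions are open for this case. How high is the climb from the ring to the saddle point? And by how much does that number differ from one level to another? The convention comes before any value: unless something else is named, an energy here is an electronic energy at B3LYP-D3(BJ)/def2-SVP in the gas phase, and a barrier is counted from the minimum at the reactant end of the path.

The shifts are taken one level at a time, starting with the level that shares the basis set of the optimisation. For that one, going from B3LYP-D3(BJ)/def2-SVP to B3LYP/def2-SVP//B3LYP-D3(BJ)/def2-SVP, in electronic energy in the gas phase, moves the barrier, counted from the minimum at the reactant end of the path, by 0.2 kcal/mol, which counts as about the same. Next comes a level with another basis set, and here going from B3LYP-D3(BJ)/def2-SVP to M06-2X/def2-TZVP//B3LYP-D3(BJ)/def2-SVP, in electronic energy in the gas phase, raises the barrier, counted from the minimum at the reactant end of the path, by 9.5 kcal/mol. For the remaining level, going from B3LYP-D3(BJ)/def2-SVP to ωB97M-V/def2-TZVP//B3LYP-D3(BJ)/def2-SVP, in electronic energy in the gas phase, raises the barrier, counted from the minimum at the reactant end of the path, by 10.7 kcal/mol.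

What these shifts show is limited to this one saddle point and these four levels, and they carry no ranking of the levels. The absolute barriers are given in the same order: on the geometries optimised at B3LYP-D3(BJ)/def2-SVP, the saddle point's and those of the minima on both sides, the barrier in electronic energy above the minimum at the reactant end of the path in the gas phase comes to 75.1 kcal/mol at B3LYP-D3(BJ)/def2-SVP, 75.3 kcal/mol at B3LYP/def2-SVP, 84.6 kcal/mol at M06-2X/def2-TZVP and 85.8 kcal/mol at ωB97M-V/def2-TZVP.

How does the open-chain product lie relative to the ring? With the level of the optimisation, the calculation finds a reaction energy in electronic energy between the minima at the two ends of the path at B3LYP-D3(BJ)/def2-SVP in the gas phase that comes to 53.1 kcal/mol. The second level in the series yields a reaction energy in electronic energy between the minima at the two ends of the path at B3LYP/def2-SVP//B3LYP-D3(BJ)/def2-SVP in the gas phase that comes to 52.6 kcal/mol. The third level in the series has a reaction energy in electronic energy between the minima at the two ends of the path at M06-2X/def2-TZVP//B3LYP-D3(BJ)/def2-SVP in the gas phase that comes to 57.6 kcal/mol. The series closes with a reaction energy in electronic energy between the minima at the two ends of the path at ωB97M-V/def2-TZVP//B3LYP-D3(BJ)/def2-SVP in the gas phase that comes to 60.0 kcal/mol.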